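`COC(=O)[N:9]=[N+:8]=[N-:1].C[CH:3]=[CH2:5]`

Given only the structures, the forecaster thought first of the ester group on N9. The step as drawn is `COC(=O)[N:9]=[N+:8]=[N-:1].C[CH:3]=[CH2:5]>>COC(=O)[N:9]1[N:8]=[N:1][CH2:5][C@H:3]1C`. As drawn, from left to right, this step is a 1,3-dipolar cycloaddition of an azide to an alkene. Partner A is `COC(=O)[N:9]=[N+:8]=[N-:1]`, which bears N1, N8 and N9, and partner B is `[CH2:5]=[CH:3]C`, which bears C3 and C5. The chain of three nitrogens carries the ester group on N9, and the methyl group stands on C3, while C5 has none. N9-C3 forms and N1-C5 forms, and the drawn product is a ring of five atoms. On the way, N9-N8 drops to a single bond and C3-C5 drops to a single bond.

The forecaster reasoned that the ester group would pull electron density out of the azide and lower its lowest empty orbital. The forecaster argued that the filled orbital of the alkene would then donate into that empty orbital. It judged N1 to be the more electrophilic end of the chain. The forecaster expected N1-C5 to be the shorter forming bond at the transition state, as the link from that terminal nitrogen to the unsubstituted carbon. N9-C3 was thought to be the longer bond, as the link from the nitrogen with the ester group to the secondary carbon. Both new bonds were expected to be unfinished at that point. For the height of the climb, the forecaster reasoned that an unactivated alkene would be a poor partner and that the azide would pay for bending out of its linear shape. It thought the ester group would help somewhat and that the methyl group on C3 would add a mild cost. From these considerations the forecaster inferred a value for the barrier. The forecaster expected the transition state to sit central on the path.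

The path has a single stage. The optimised saddle point has N1-C5 measuring 2.14 Å at the transition state. The forecast of 2.15 Å for N1-C5 was 0.01 Å too long, which counts as a hit. The same structure has N9-C3 measuring 2.21 Å. The forecast of 2.35 Å for N9-C3 was 0.14 Å too long, which counts as a hit. The ring closes with N1-C5 measuring 1.48 Å at the product end of the path and N9-C3 measuring 1.47 Å.

How far have the bonds come at the saddle point? One convention is needed here: by bond order is meant the Wiberg bond order in the IAO basis, by charge the IAO charge, at B3LYP-D3(BJ)/def2-SVP. The two forming bonds carry a bond order of 0.37 for N1-C5 at the transition state and a bond order of 0.27 for N9-C3. The bonds already drawn in the partners stand at a bond order of 1.34 for N9-N8, a bond order of 2.14 for N8-N1 and a bond order of 1.56 for C3-C5. N1-C5 has covered 37% of the way to its product bond order, and N9-C3 has covered 29% of the way to its product bond order. On average the two forming bonds stand at 33% of their change in bond order. The blind forecast that the transition state would be central does not hold: this is an early transition state.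

The energies remain. The level is ωB97M-V/def2-TZVP//B3LYP-D3(BJ)/def2-SVP in the gas phase, the energies are given in electronic energy and a barrier is counted from the separated molecules, unless something else is named. The ring closure as a whole comes with a reaction energy of -32.5 kcal/mol at ωB97M-V/def2-TZVP//B3LYP-D3(BJ)/def2-SVP in the gas phase, in electronic energy, between the separate, relaxed molecules of the two sides. The climb itself can be split into what each partner pays to distort and what the two regain in their interaction. The 23.8 kcal/mol of electronic energy to distort partner A, the 5.9 kcal/mol of electronic energy to distort partner B and the electronic interaction energy of -17.1 kcal/mol between them add up to the barrier of 12.6 kcal/mol in electronic energy above the separated molecules at B3LYP-D3(BJ)/def2-SVP in the gas phase. The medium enters briefly. The barrier, counted from the separated molecules, moves by 0.6 kcal/mol on the way from the gas phase into the SMD (solvation model based on density) continuum model of acetonitrile, at B3LYP-D3(BJ)/def2-SVP, in electronic energy: the two values count as about the same. The barrier, counted from the separated molecules, moves by 0.9 kcal/mol on the way from the gas phase into the SMD (solvation model based on density) continuum model of toluene, at B3LYP-D3(BJ)/def2-SVP, in electronic energy: the two values count as about the same. Back in the gas phase, the choice of functional and basis set is the remaining question. One set of structures, the saddle point and the minima on both sides as optimised at B3LYP-D3(BJ)/def2-SVP, gives a barrier in electronic energy above the separated molecules in the gas phase of 12.6 kcal/mol at B3LYP-D3(BJ)/def2-SVP, 16.7 kcal/mol at B3LYP/6-31G(d), 19.1 kcal/mol at M06-2X/6-311+G(d,p), 16.1 kcal/mol at PBE0-D3(BJ)/def2-TZVP and 19.9 kcal/mol at ωB97M-V/def2-TZVP. The blind forecast of 21.0 kcal/mol for the barrier in electronic energy above the separated molecules at ωB97M-V/def2-TZVP//B3LYP-D3(BJ)/def2-SVP in the gas phase was 1.1 kcal/mol too high, which counts as a hit.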